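`CS(=O)(=O)[N:8]=[N+:9]=[N-:2].CC(C)[C:5]#[C:7]C`

One position varies in this series: the group on C5 of the alkyne, which is isopropyl, 3-furyl, oxazol-2-yl, 3-cyanophenyl or 2-furyl. The other alkyne carbon, C7, carries a methyl group in all five members, and the partner is the same azide throughout, `CS(=O)(=O)[N:8]=[N+:9]=[N-:2]`, with a methylsulfonyl group on N8. The isopropyl member serves as the drawn example: `CS(=O)(=O)[N:8]=[N+:9]=[N-:2].CC(C)[C:5]#[C:7]C>>CC(C)[c:5]1[n:8](S(C)(=O)=O)[n:9][n:2][c:7]1C`. Every member forms the same two bonds, N8-C5 and N2-C7, and no bond breaks as drawn. N8, the azide nitrogen that holds the sulfonyl group, joins C5, the carbon with the varied group; the terminal nitrogen N2 joins C7, the carbon with the methyl group. The product of each member carries a five-membered ring of two carbons and three nitrogens. In that ring the varied group stands on the carbon next to the sulfonyl-bearing nitrogen, and the methyl group stands on the other carbon. The atoms N8, N9, N2, C7 and C5 make up this ring, and C5-C7, drawn as a triple bond in each alkyne, lies inside it in the product.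

What differs lies one bond away from a reacting atom: the atom of the varied group attached to C5. That atom is a carbon in every member. In the isopropyl member it is a saturated carbon with two methyl groups and one hydrogen; in the other four it is a ring carbon. The ring groups fall into two kinds. Three are five-membered rings with a ring oxygen: 2-furyl, 3-furyl and oxazol-2-yl. The 3-cyanophenyl group is a six-membered ring of carbons with a cyano group two ring bonds from the attached carbon. In the 2-furyl and oxazol-2-yl groups the attached carbon is bonded directly to the ring oxygen, whereas in the 3-furyl group one ring carbon lies between the two. The oxazol-2-yl ring also holds a nitrogen, bonded to the attached carbon as well.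

Three questions arise. How high is the barrier in each member? How long are the two new bonds at the transition state? Which quantity changes from member to member along with the barrier?

Unless something else is named, barriers are counted from the complex of the two partners and given in electronic energy, in the gas phase, at ωB97M-V/def2-TZVP//B3LYP-D3(BJ)/def2-SVP. In the calculation, the barrier in electronic energy above the complex of the two partners at ωB97M-V/def2-TZVP//B3LYP-D3(BJ)/def2-SVP in the gas phase for the 3-furyl member, 27.8 kcal/mol, is higher than that for the isopropyl member, 23.7 kcal/mol. The 3-cyanophenyl and 2-furyl groups form the next pair: the barrier in electronic energy above the complex of the two partners at ωB97M-V/def2-TZVP//B3LYP-D3(BJ)/def2-SVP in the gas phase for the 3-cyanophenyl member, 27.2 kcal/mol, and that for the 2-furyl member, 26.5 kcal/mol, are about the same. The oxazol-2-yl ring, with two ring heteroatoms on its attached carbon, comes with a barrier for the oxazol-2-yl member of 27.0 kcal/mol in electronic energy above the complex of the two partners at ωB97M-V/def2-TZVP//B3LYP-D3(BJ)/def2-SVP in the gas phase. The series as a whole covers a range of 4.1 kcal/mol between the lowest and the highest value of the barrier in electronic energy above the complex of the two partners at ωB97M-V/def2-TZVP//B3LYP-D3(BJ)/def2-SVP in the gas phase in the series.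

The geometry of the saddle point comes next. The bond orders are of Wiberg's kind, in the IAO basis, at B3LYP-D3(BJ)/def2-SVP. How far have the two new bonds come there? The transition state is early in all five members. Take N8-C5, the bond to the carbon with the varied group: in rising order of the length of N8-C5 at the transition state: the oxazol-2-yl member, 2.25 Å, and the 3-cyanophenyl member, 2.26 Å, about the same; the isopropyl member, 2.31 Å, and the 2-furyl member, 2.32 Å, and the 3-furyl member, 2.34 Å, about the same. At the carbon with the methyl group, the optimised structures have N2-C7 measuring 2.12 Å at the transition state of the isopropyl member, N2-C7 measuring 2.08 Å at the transition state of the 3-cyanophenyl member and N2-C7 measuring 2.09 Å at the transition state of the oxazol-2-yl member. The two furyl members show N2-C7 measuring 2.06 Å at the transition state of the 2-furyl member and N2-C7 measuring 2.03 Å at the transition state of the 3-furyl member. Bond orders offer a second measure of the same question. In the isopropyl member, N8-C5 stands at 17% of its change in bond order at the transition state of the isopropyl member, and N2-C7 stands at 24% of its change in bond order. With the 3-furyl group on C5, N8-C5 stands at 17% of its change in bond order at the transition state of the 3-furyl member, and N2-C7 stands at 28% of its change in bond order.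

Now the reaction energies. In rising order of the reaction energy in electronic energy between the minima at the two ends of the path at ωB97M-V/def2-TZVP//B3LYP-D3(BJ)/def2-SVP in the gas phase: the isopropyl member, -59.0 kcal/mol; the 2-furyl member, -56.4 kcal/mol, and the oxazol-2-yl member, -56.4 kcal/mol, and the 3-cyanophenyl member, -55.8 kcal/mol, about the same; the 3-furyl member, -54.6 kcal/mol. Does the reaction energy go along with the barrier here? Among the five members, in every pair that differs in both, the lower barrier in electronic energy above the complex of the two partners at ωB97M-V/def2-TZVP//B3LYP-D3(BJ)/def2-SVP in the gas phase goes with the lower reaction energy between the minima at the two ends of the path.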